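`CSc1ccc([N:4]=[N+:5]=[N-:2])cc1.C[C:9]#[C:1]Br>>CSc1ccc(-[n:4]2[n:5][n:2][c:1](Br)[c:9]2C)cc1`

`CC(C)(C)[N:4]=[N+:5]=[N-:2].C[C:9]#[C:1]Br>>CC(C)(C)[n:4]1[n:5][n:2][c:1](Br)[c:9]1C`

Each of the two reactions drawn here, read from left to right, is a 1,3-dipolar cycloaddition of an azide to an alkyne.

Same in both: the alkyne, whose triple bond C9-C1 carries a methyl group on C9 and a bromine atom on C1. Same too: the azide chain, three nitrogens in a row, N4, N5, N2, with N5 in the middle bearing the formal positive charge and N2 at the end bearing the formal negative charge. Two bonds form, N4-C9 and N2-C1, in both the 4-(methylthio)phenyl member and the tert-butyl member, and no bond is drawn as breaking. N5-N2 and C9-C1 stay as bonds between the same atoms, now inside the new ring.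

The one thing changed is the group on N4. N4 is an atom that gets a new bond, so the group sits directly on a reacting atom. In the 4-(methylthio)phenyl member that group is a benzene ring joined to N4 through one ring carbon, with a methylthio group on the ring carbon opposite. In the tert-butyl member it is a central carbon bearing three methyl groups, joined to N4 through that carbon.

Each product is a triazole, a five-membered ring of three nitrogens and two carbons, running N4, N5, N2, C1, C9. Bromine stays on C1, methyl on C9, and the varied group on N4, while N5 and N2 carry no substituent.

Both media use one set of geometries, optimised in the gas phase; for either member a barrier is the height above the separated molecules; the barriers are given in electronic energy, all of them at B3LYP-D3(BJ)/def2-SVP; no lower barrier is named where the two lie within 1.0 kcal/mol.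

The 4-(methylthio)phenyl member's barrier stands at 15.9 kcal/mol and the tert-butyl member's at 17.6 kcal/mol in the gas phase; the 4-(methylthio)phenyl member's is the lower by 1.7 kcal/mol.

For the 4-(methylthio)phenyl member the barrier in a conductor-like polarizable continuum model of toluene is 16.5 kcal/mol, for the tert-butyl member it is 18.2 kcal/mol; the 4-(methylthio)phenyl member's is the lower by 1.7 kcal/mol.

From the gas phase to the conductor-like model of toluene the 4-(methylthio)phenyl member's barrier moves by +0.6 kcal/mol and the tert-butyl member's by +0.6 kcal/mol; the gap, the tert-butyl member's barrier less the 4-(methylthio)phenyl member's, stays at +1.7 kcal/mol: unchanged to the tenth.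

Taking the counted pairs of the class together, 420 pairs of 327 reactions, a gap moves by 0.2 kcal/mol in the median where a barrier moves by 1.2 kcal/mol (sizes alone), and by 0.5 kcal/mol or less in eight pairs of ten; among the 226 pairs with a called gap in the gas phase the order is the same in the conductor-like model of toluene for 201, the other way round for none and too close to call for 25; this pair is one of those counted.

If a further pair of this class is in question, the gap in the gas phase carries over to the conductor-like model of toluene as it is, within 0.5 kcal/mol in eight cases of ten; against a gap's 0.2 kcal/mol, a barrier's own median move is 1.2 kcal/mol: twice as much or more; how true the continuum model is lies outside these numbers.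

Worked on this pair: a move of 0.0 kcal/mol, within the allowance of 0.5 kcal/mol; the order of the two holds, with the 4-(methylthio)phenyl member the lower in the gas phase as in the conductor-like model of toluene.

How often such an estimate holds was counted on some computed cases of the class; for further cases it may hold less often.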